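How far along its path does the saddle point of this step lie, and does that go with the other steps of its class?

Start with the bonds in the reaction `[OH+]=C([CH:1]=[CH2:6])/[C:9](C(F)(F)F)=[CH:3]/F>>OC1=[C:9](C(F)(F)F)[C@@H:3](F)[CH2:6][CH+:1]1`: C6-C3 has to be made, C6-C1 drops to a single bond, C9-C3 drops to a single bond, and no bond breaks outright.

As drawn, from left to right, this step is a Nazarov cyclisation.

Now read the reactant atom by atom. Its centre is a carbon that carries no label, double-bonded to oxygen, and that oxygen bears a hydrogen and the formal positive charge, so the reactant is a protonated ketone. Two arms leave the central carbon. One is a vinyl group: C1 stands next to the central carbon and bears one hydrogen, and C6 is the methylene end of that arm, with two hydrogens. The other arm starts at C9, which bears the trifluoromethyl group and is double-bonded to C3. C3 is the end of this arm and bears one fluorine and one hydrogen. Each arm thus holds one carbon-carbon double bond, and a chain of five carbons runs from C6 through C1, the central carbon and C9 to C3. The two atoms that meet, C6 and C3, are the two ends of that chain: a methylene end on one side, a fluorine-bearing end on the other.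

The product is drawn as a five-membered carbon ring. Its new link is C6-C3. C6 is now a ring methylene, still with its two hydrogens, and C3 is a ring carbon with its fluorine and its hydrogen, drawn with a defined configuration. The unlabelled carbon keeps its oxygen, now drawn as a neutral hydroxyl group, and that carbon is double-bonded to C9, which still bears the trifluoromethyl group. The formal positive charge has moved off the oxygen and stands on C1, which keeps its one hydrogen and lies between C6 and the hydroxyl-bearing carbon.

How far a bond has come means the share that it has made of its change in Wiberg bond order between the path's two ends; energies are electronic, at B3LYP-D3(BJ)/def2-SVP, in the gas phase, counted from the minimum at the reactant end of the path. The step has a barrier of 18.9 kcal/mol and a reaction energy of +7.3 kcal/mol. At the saddle point C6-C3 measures 2.01 Å (bond order 0.46). There the forming bond has come 48% of its way; in its class, 48 steps computed alike, the median is 43% and eight of ten lie between 32% and 51%: this step lies inside that span. Of these steps the half with a reaction energy of -4.2 kcal/mol or under has its saddle points at a median of 36%, the other half at 48%: in this class the bonds have come less far at the saddle points of the steps with the lower reaction energies; this step is of the half with the higher reaction energies. Its class beside two others computed alike, in the order of their median reaction energies; each gives that median and the median of how far the bonds have come at the saddle points: a 1,3-dipolar cycloaddition of a nitrile sulfide to an alkyne, 357 steps: -75.0 kcal/mol, 18%; a ring closure of an alpha-diazoimine to a 1,2,3-triazole, 69 steps: -21.5 kcal/mol, 20%; this step's class, 48 steps: -4.2 kcal/mol, 43%. In this step's class the bonds have come within 11 points of the class's median in eight of ten or more of the steps: so much to allow for on a next step of the class; less far the lower that next step's reaction energy.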